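I look at the drawing before anything else: `FC(F)(F)[C:6]#[N+:1][O-:2].C/[N:9]=[CH:8]/CCC#N>>C[N:9]1[C:6](C(F)(F)F)=[N:1][O:2][C@@H:8]1CCC#N`. On the left, C6 carries the trifluoromethyl group and is triple-bonded to N1. N1 bears the formal plus charge and O2 the formal minus charge. In the second molecule, N9 carries a methyl group and is double-bonded to C8. C8 carries one hydrogen and a chain of two methylene units that ends in a cyano group.

As drawn, from left to right, this step is a 1,3-dipolar cycloaddition of a nitrile oxide to an imine.

Now I read the right side of the drawing. Two new bonds appear: C6-N9 forms and O2-C8 forms. N9-C8 drops to a single bond. C6-N1 goes from triple as drawn on the left to double as drawn on the right. C6, N1, O2, C8 and N9 now make up a ring of five atoms. The methyl group stays on N9, the trifluoromethyl group stays on C6, and the cyano chain stays on C8.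

That settles the bookkeeping. Three questions remain open. How high is the saddle point between the two sides? How far does that height move when I keep the structures and change the level? Where does the step end?

I need one fixed convention before I quote anything. Energies are given in electronic energy at ωB97M-V/def2-TZVP//B3LYP-D3(BJ)/def2-SVP in the gas phase and a barrier is counted from the separated molecules, unless something else is named. For this saddle point, the calculation finds a barrier that comes to 7.4 kcal/mol above the separated molecules, in electronic energy at ωB97M-V/def2-TZVP//B3LYP-D3(BJ)/def2-SVP in the gas phase.

That is one number for one saddle point, so I keep the structures and change only the level. One set of structures, the saddle point and the minima on both sides as optimised at B3LYP-D3(BJ)/def2-SVP, gives a barrier in electronic energy above the separated molecules in the gas phase of 2.1 kcal/mol at B3LYP-D3(BJ)/def2-SVP, 5.2 kcal/mol at M06-2X/6-31G(d), 2.6 kcal/mol at PBE0-D3(BJ)/def2-SVP, 4.9 kcal/mol at ωB97X-D/def2-SVP and 7.4 kcal/mol at ωB97M-V/def2-TZVP.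

I line those values up against the level that made the geometries. I take one comparison at a time.

From B3LYP-D3(BJ)/def2-SVP to M06-2X/6-31G(d)//B3LYP-D3(BJ)/def2-SVP the barrier, counted from the separated molecules, rises by 3.1 kcal/mol; both barriers are in electronic energy in the gas phase.

I move on to the second comparison.

From B3LYP-D3(BJ)/def2-SVP to PBE0-D3(BJ)/def2-SVP//B3LYP-D3(BJ)/def2-SVP the barrier, counted from the separated molecules, moves by 0.5 kcal/mol: the two values count as about the same; both barriers are in electronic energy in the gas phase.

One comparison remains.

From B3LYP-D3(BJ)/def2-SVP to ωB97X-D/def2-SVP//B3LYP-D3(BJ)/def2-SVP the barrier, counted from the separated molecules, rises by 2.8 kcal/mol; both barriers are in electronic energy in the gas phase.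

That finishes the saddle point. I turn to the far end of the path, where the ring of five atoms stands closed. Where does the step lead?

The step has a reaction energy that comes to -36.9 kcal/mol between the minima at the two ends of the path, in electronic energy at B3LYP-D3(BJ)/def2-SVP in the gas phase.

The same step has a reaction energy that comes to -45.3 kcal/mol between the minima at the two ends of the path, in electronic energy at ωB97M-V/def2-TZVP//B3LYP-D3(BJ)/def2-SVP in the gas phase.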